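How high is the barrier of the step `CCC[C:6](=[CH2:1])[CH2:8][O:7][C:4]#[N:9]>>CCC[C:6]([CH2:1][N:9]=[C:4]=[O:7])=[CH2:8]`, and how far does that number differ from level to level of theory?

The ring in which the bonds change is the ring of six reacting atoms at the saddle point: C1, C6, C8, O7, C4 and N9. In the structure on the left, C8 carries O7, O7 carries the cyano carbon C4, and C4 is triply bonded to N9. C8 is also joined to C6, and C6 is doubly bonded to the methylene end C1. On the right, N9 stands on C1 and O7 has parted from C8. So N9-C1 forms and O7-C8 breaks. C8-C6 rises to a double bond, C6-C1 drops to a single bond and C4-O7 rises to a double bond, while N9-C4, triple on the left, is double on the right. The propyl chain on C6 is the same on both sides. The step drawn here, read from left to right, is a [3,3]-sigmatropic rearrangement of an allylic cyanate or thiocyanate to an isocyanate or isothiocyanate.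

The saddle point and the minima on both sides were optimised at B3LYP-D3(BJ)/def2-SVP, and every other level here is a single point on those geometries. What does each of those levels do to the barrier? And what is the barrier at each of them? Unless something else is named, barriers are counted from the reactant at its lowest located minimum and given in electronic energy, in the gas phase, at B3LYP-D3(BJ)/def2-SVP.

Five other levels stand against that one, and the shifts come first. To begin with, going from B3LYP-D3(BJ)/def2-SVP to B3LYP/6-31G(d)//B3LYP-D3(BJ)/def2-SVP, in electronic energy in the gas phase, moves the barrier, counted from the reactant at its lowest located minimum, by 0.8 kcal/mol: the two values count as about the same. Only the basis set differs in the next case: going from B3LYP-D3(BJ)/def2-SVP to B3LYP-D3(BJ)/def2-TZVP//B3LYP-D3(BJ)/def2-SVP, in electronic energy in the gas phase, lowers the barrier, counted from the reactant at its lowest located minimum, by 2.1 kcal/mol. Three levels remain, all on that same basis set. For the first of them, going from B3LYP-D3(BJ)/def2-SVP to M06-2X/def2-TZVP//B3LYP-D3(BJ)/def2-SVP, in electronic energy in the gas phase, raises the barrier, counted from the reactant at its lowest located minimum, by 6.7 kcal/mol. For the second, going from B3LYP-D3(BJ)/def2-SVP to PBE0-D3(BJ)/def2-TZVP//B3LYP-D3(BJ)/def2-SVP, in electronic energy in the gas phase, raises the barrier, counted from the reactant at its lowest located minimum, by 1.2 kcal/mol. For the third, going from B3LYP-D3(BJ)/def2-SVP to ωB97X-D/def2-TZVP//B3LYP-D3(BJ)/def2-SVP, in electronic energy in the gas phase, raises the barrier, counted from the reactant at its lowest located minimum, by 4.2 kcal/mol.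

Now the barriers themselves, with the levels in the same order. With the saddle point and the minima on both sides kept as optimised at B3LYP-D3(BJ)/def2-SVP, the barrier in electronic energy above the reactant at its lowest located minimum in the gas phase comes to 15.2 kcal/mol at B3LYP-D3(BJ)/def2-SVP, 16.0 kcal/mol at B3LYP/6-31G(d), 13.1 kcal/mol at B3LYP-D3(BJ)/def2-TZVP, 21.9 kcal/mol at M06-2X/def2-TZVP, 16.4 kcal/mol at PBE0-D3(BJ)/def2-TZVP and 19.4 kcal/mol at ωB97X-D/def2-TZVP.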